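`C[C:3]([CH:9]=[CH2:2])=[CH2:4].N#C[C:6]#[CH:8]>>C[C:3]1=[CH:9][CH2:2][CH:8]=[C:6](C#N)[CH2:4]1`

`CC(C)(C)[C:3]([CH:9]=[CH2:2])=[CH2:4].N#C[C:6]#[CH:8]>>CC(C)(C)[C:3]1=[CH:9][CH2:2][CH:8]=[C:6](C#N)[CH2:4]1`

As drawn, from left to right, either reaction is a Diels-Alder reaction with an alkyne as the dienophile.

Same in the methyl member and the tert-butyl member: the alkyne, a terminal one with a cyano group on C6 and a hydrogen on C8, and the four-carbon diene chain C2, C9, C3, C4, with methylene ends at C2 and C4. Two bonds form, C2-C8 and C4-C6, and no bond breaks. Inside the chain, C9-C3 rises to a double bond, while C2-C9 and C3-C4 each drop to a single bond. In the alkyne, the triple bond C8-C6 drops to a double bond. The one thing changed is the group on C3: methyl in the methyl member, tert-butyl in the tert-butyl member. C3 takes on no new bond of its own. It sits right next to C4, one of the two diene ends that do, and two bonds away from C2, the other end. Each product is a six-membered ring, running C2, C9, C3, C4, C6, C8, that keeps the cyano group on C6 and carries the member's group on C3.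

The barriers are given in electronic energy, in the gas phase; the energies at both levels rest on the geometries optimised at B3LYP-D3(BJ)/def2-SVP; the two barriers have the same kind of zero: the separated molecules; gaps of 1.0 kcal/mol or less are left uncalled.

At B3LYP-D3(BJ)/def2-SVP one finds a barrier of 13.8 kcal/mol for the methyl member and of 9.6 kcal/mol for the tert-butyl member; the tert-butyl member's is the lower by 4.2 kcal/mol.

The methyl member comes to a barrier of 20.0 kcal/mol at ωB97M-V/def2-TZVP, the tert-butyl member to one of 16.5 kcal/mol; the gap is 3.5 kcal/mol, and the lower barrier is the tert-butyl member's.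

The change from B3LYP-D3(BJ)/def2-SVP to ωB97M-V/def2-TZVP moves the methyl member's barrier by +6.2 kcal/mol and the tert-butyl member's by +6.9 kcal/mol: the gap (the tert-butyl member's barrier less the methyl member's) goes from -4.2 kcal/mol to -3.5 kcal/mol and so moves by 0.7 kcal/mol.

With 215 pairs of 239 reactions of this class counted, the same change of level moves a barrier by 5.9 kcal/mol in the median and a pair's gap by 0.5 kcal/mol, sizes without sign; eight of ten gaps move by 1.0 kcal/mol or less; of the 138 pairs with a called gap at B3LYP-D3(BJ)/def2-SVP the order is the same at ωB97M-V/def2-TZVP for 113, the other way round for 1 and too close to call for 24; this pair is among those counted.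

Turning to a further pair of the class, what the gap is at B3LYP-D3(BJ)/def2-SVP serves as the estimate at ωB97M-V/def2-TZVP, and eight of ten stay within 1.0 kcal/mol of that; the barriers themselves move at least twice as far: 5.9 kcal/mol in the median against 0.5 kcal/mol; these numbers leave aside how near either level comes to the truth.

Worked on this pair: a move of 0.7 kcal/mol, within the allowance of 1.0 kcal/mol; and the order stands: the lower barrier is the tert-butyl member's at B3LYP-D3(BJ)/def2-SVP and at ωB97M-V/def2-TZVP.

How often such an estimate holds was counted on some computed cases of the class; for further cases it may hold less often.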